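What does this azide do with this alkyne, bond by bond, and what barrier does the step have?

Let us start from the drawing: `N#CC[N:2]=[N+:3]=[N-:4].COC[C:8]#[CH:9]>>COC[c:8]1[n:2](CC#N)[n:3][n:4][cH:9]1`. The step drawn here, read from left to right, is a 1,3-dipolar cycloaddition of an azide to an alkyne.

Now look at what sits on the reacting atoms. In the azide, `N#CC[N:2]=[N+:3]=[N-:4]`, three nitrogens form a chain. N2 is the inner end of that chain, and it carries a methylene group, which in turn carries a cyano group. N3 stands in the middle of the chain with a formal positive charge. N4 is the outer end, with a formal negative charge and no substituent. In the alkyne, `[CH:9]#[C:8]COC`, C8 and C9 share the triple bond. C8 carries a methoxymethyl group: a methylene group joined to the oxygen of a methyl ether. C9 is the terminal carbon and carries one hydrogen. One methylene group lies between N2 and the cyano group, and one lies between C8 and the ether oxygen. The cyano group and the ether stand unchanged on both sides of the drawing.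

Now the changes. Two bonds form, and each joins the azide to the alkyne. N2-C8 forms between the substituted end of the nitrogen chain and the substituted alkyne carbon. N4-C9 forms between the bare end of the chain and the carbon that bears the hydrogen. Both ends of the chain are now tied to the alkyne, so a ring closes. The product, `COC[c:8]1[cH:9][n:4][n:3][n:2]1CC#N`, holds a new five-membered triazole ring, with C8-C9 and N3-N4 as two of its ring bonds. N2 bears the cyanomethyl group, the neighbouring C8 bears the methoxymethyl group, and C9 bears its hydrogen.

Geometries from B3LYP-D3(BJ)/def2-SVP; on them electronic energies in the gas phase, barriers from the separated molecules. From B3LYP/def2-SVP to B3LYP-D3(BJ)/def2-SVP this step's barrier goes from 15.2 kcal/mol to 8.4 kcal/mol: by -6.8 kcal/mol. Eight of ten of the 125 steps of its class computed alike show a move between -8.0 kcal/mol and -5.2 kcal/mol, with a median of -6.6 kcal/mol: this step lies inside that span. A next step of this class computed alike: its barrier at B3LYP/def2-SVP plus the class's median, give or take 1.4 kcal/mol, is what to expect at B3LYP-D3(BJ)/def2-SVP: it held in eight of ten or more of these steps. Tried on this step: 8.6 kcal/mol expected, 8.4 kcal/mol found at B3LYP-D3(BJ)/def2-SVP: off by 0.2 kcal/mol, inside the allowance.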